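`COc1ccccc1[CH2:3][CH2:4][S@@:2](C)=[O:7]>>COc1ccccc1[CH:3]=[CH2:4].C[S:2][OH:7]`

`C[S@@:2](=[O:7])[CH2:4][CH2:3]c1ccco1>>C[S:2][OH:7].c1coc([CH:3]=[CH2:4])c1`

Each of the two reactions drawn here, read from left to right, is a sulfoxide syn elimination.

The single change between the two structures is the ring on C3. The 2-methoxyphenyl member carries a benzene ring with a methoxy group on the ring carbon next to the point of attachment. The 2-furyl member carries a furan ring, joined through the carbon next to its ring oxygen. The benzene ring has six atoms, all carbon; the furan ring has five, one of them oxygen.

The rest of the drawing is the same in both members. Each is a sulfoxide: S2 bears a methyl group and O7, and a two-carbon chain runs from S2 through C4 to C3. C4 is a methylene carbon, and C3 is a second methylene carbon that holds H3 and the ring.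

In both reactions H3-O7 forms, H3-C3 breaks and C4-S2 breaks. C3-C4 rises to a double bond, and S2-O7 drops to a single bond. The changed group stands directly on C3, an atom of the bond that breaks to H3.

Each reaction gives two products. One is an alkene with C4 as its methylene end and the 2-methoxyphenyl or 2-furyl group on C3. The other, common to both, is methanesulfenic acid, in which S2 holds the methyl group and O7, and O7 holds the former H3.

Each structure is the one optimised at B3LYP-D3(BJ)/def2-SVP, whatever the level of its energy; both members' barriers are counted from the reactant at its lowest located minimum; the barriers are told in electronic energy, in the gas phase; at 1.0 kcal/mol or less a gap counts as too close to call.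

At M06-2X/def2-TZVP, the 2-methoxyphenyl member has a barrier of 34.7 kcal/mol and the 2-furyl member one of 30.2 kcal/mol; the gap is 4.5 kcal/mol, and the lower barrier is the 2-furyl member's.

At ωB97M-V/def2-TZVP the barrier is 36.6 kcal/mol for the 2-methoxyphenyl member and 32.0 kcal/mol for the 2-furyl member; between the two lies a gap of 4.6 kcal/mol, the 2-furyl member being the lower.

With the change of level the 2-methoxyphenyl member's barrier moves by +1.9 kcal/mol and the 2-furyl member's by +1.8 kcal/mol: the gap (the 2-furyl member's barrier less the 2-methoxyphenyl member's) goes from -4.5 kcal/mol to -4.6 kcal/mol and so moves by 0.1 kcal/mol.

Over 72 counted pairs, made of 66 reactions of this class, the same change of level moves a barrier by 1.7 kcal/mol in the median and a pair's gap by 0.1 kcal/mol, sizes without sign; eight of ten gaps move by 0.4 kcal/mol or less; 55 of the pairs have a gap that is called at M06-2X/def2-TZVP: at ωB97M-V/def2-TZVP the order is kept in 55 of these, turned round in none and too close to call in none; the count holds this pair too.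

If a further pair of this class is in question, the gap at ωB97M-V/def2-TZVP is usually found within 0.4 kcal/mol of the gap at M06-2X/def2-TZVP; against a gap's 0.1 kcal/mol, a barrier's own median move is 1.7 kcal/mol: twice as much or more; none of these numbers says how accurate either level is.

This pair's gap moves by 0.1 kcal/mol, within the 0.4 kcal/mol that eight of ten keep; and the order stands: the lower barrier is the 2-furyl member's at M06-2X/def2-TZVP and at ωB97M-V/def2-TZVP.

How often such an estimate holds was counted on some computed cases of the class; for further cases it may hold less often.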